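`O=[C:2]=[C:4](Cl)Cl.C[C:8]#[CH:6]`

Two chlorine atoms sit on C4 of the ketene `O=[C:2]=[C:4](Cl)Cl`, and C4 is joined by a double bond to C2, which carries the oxygen atom through a second double bond. In the alkyne `[CH:6]#[C:8]C`, a methyl group sits on C8 and a hydrogen atom on C6, and C8 and C6 share the triple bond. The reaction as drawn is `O=[C:2]=[C:4](Cl)Cl.C[C:8]#[CH:6]>>C[C:8]1=[CH:6][C:4](Cl)(Cl)[C:2]1=O`. As drawn, from left to right, this step is a [2+2] cycloaddition of a ketene with an alkyne to a cyclobutenone. Each molecule brings two neighbouring carbon atoms to the change: C2 and C4 from the ketene, C6 and C8 from the alkyne. The two ends of the alkyne differ, and the labels fix which end meets which ketene carbon. C4-C6 forms between the carbon bearing the two chlorine atoms and the alkyne carbon bearing the hydrogen atom. C2-C8 forms between the carbon bearing the oxygen atom and the alkyne carbon bearing the methyl group. Within the ketene, C4-C2 drops to a single bond. Within the alkyne, C8-C6 drops to a double bond. Two bonds form and none breaks as drawn: the carbon-chlorine bonds, the carbon-oxygen double bond, the carbon-hydrogen bond and the bond to the methyl group all stand on both sides. New in the product is a four-membered ring of carbon atoms, in which C2 is now a ring carbonyl carbon, C4 a ring carbon with both chlorine atoms, C6 a vinylic carbon with its hydrogen atom and C8 a vinylic carbon with the methyl group. Barriers from the separated molecules, in electronic energy, in the gas phase, on geometries optimised at B3LYP-D3(BJ)/def2-SVP. This step's barrier reads 13.5 kcal/mol at B3LYP-D3(BJ)/def2-SVP and 19.9 kcal/mol at ωB97M-V/def2-TZVP, a move by +6.4 kcal/mol. Over 51 steps of the class, computed alike, that change has a median of +6.7 kcal/mol; its middle eight tenths run from +5.7 kcal/mol to +7.8 kcal/mol: this step lies inside that span. In eight of ten or more of these steps the class's median, added to the barrier at B3LYP-D3(BJ)/def2-SVP, gave the barrier at ωB97M-V/def2-TZVP to within 1.1 kcal/mol: on a next step of the class computed alike allow for that much. This step's own sum, 20.2 kcal/mol, misses its barrier at ωB97M-V/def2-TZVP by 0.3 kcal/mol: within the allowance; taken as it is, the barrier at B3LYP-D3(BJ)/def2-SVP misses that at ωB97M-V/def2-TZVP by 6.4 kcal/mol; this step is one of the 51 steps counted.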